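The trifluoromethyl member: `Clc1ccccc1[C:1]#[N+:9][O-:6].FC(F)(F)[C:8]#[CH:7]>>FC(F)(F)[c:8]1[c:1](-c2ccccc2Cl)[n:9][o:6][cH:7]1`. The methyl member: `Clc1ccccc1[C:1]#[N+:9][O-:6].C[C:8]#[CH:7]>>C[c:8]1[c:1](-c2ccccc2Cl)[n:9][o:6][cH:7]1`.

The two reactions drawn here belong to one class: read from left to right, each is a 1,3-dipolar cycloaddition of a nitrile oxide to an alkyne.

The trifluoromethyl member and the methyl member share one nitrile oxide. In this molecule C1 is joined to N9 by a triple bond and N9 is joined to O6. As drawn, N9 carries a positive formal charge and O6 a negative one. C1 also bears a phenyl ring with a chlorine atom on the ring carbon adjacent to the point of attachment. The other molecule in each reaction is a terminal alkyne with the triple bond C8-C7, in which C7 carries a hydrogen atom and C8 carries a substituent. That substituent is a trifluoromethyl group in the trifluoromethyl member and a methyl group in the methyl member. It is the one change between the two reactions, and it is bonded directly to C8, an atom that gains a bond. In each reaction two bonds form: C1-C8 and O6-C7. No bond is drawn as breaking. The triple bonds C1-N9 and C8-C7 become bonds of a new ring of five atoms, which runs C1, C8, C7, O6, N9 and back to C1, and the formal charges on N9 and O6 are gone. The products are isoxazoles in which C1 keeps the chlorophenyl ring, C8 the varied group and C7 its hydrogen atom.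

The zero of both barriers is the separated molecules; each structure is the one optimised in the gas phase, with the solvent model added by a single-point calculation; which barrier is the lower is said only for gaps over 1.0 kcal/mol; every barrier below is an electronic energy at B3LYP-D3(BJ)/def2-SVP. In the gas phase the barrier is 6.7 kcal/mol for the trifluoromethyl member and 12.1 kcal/mol for the methyl member; the gap is 5.4 kcal/mol, and the lower barrier is the trifluoromethyl member's. The barriers in a conductor-like polarizable continuum model of toluene are 7.7 kcal/mol for the trifluoromethyl member and 13.0 kcal/mol for the methyl member, a gap of 5.3 kcal/mol with the trifluoromethyl member as the lower. Between the gas phase and the conductor-like model of toluene the two barriers move by +1.0 kcal/mol (the trifluoromethyl member) and +0.9 kcal/mol (the methyl member); the gap between the two, counted as the methyl member's barrier less the trifluoromethyl member's, changes from +5.4 kcal/mol to +5.3 kcal/mol, by 0.1 kcal/mol. Across 244 counted pairs of 171 reactions in this class, the median size of a barrier's move is 1.1 kcal/mol, that of a gap's move 0.2 kcal/mol; 0.5 kcal/mol or less is the move of eight gaps in ten; where the gap is called in the gas phase, in 130 pairs, the order holds in the conductor-like model of toluene in 116, turns in none and is too close to call in 14; the class's count takes in this pair too. With a further pair of the class in view, what the gap is in the gas phase serves as the estimate in the conductor-like model of toluene, and eight of ten stay within 0.5 kcal/mol of that; the barriers themselves move at least twice as far: 1.1 kcal/mol in the median against 0.2 kcal/mol; these numbers leave aside how near the continuum model comes to the truth. The gap of this pair moves by 0.1 kcal/mol, which lies within the 0.5 kcal/mol that covers eight cases of ten; the trifluoromethyl member has the lower barrier in the gas phase and in the conductor-like model of toluene alike: the order holds.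

How often such an estimate holds was counted on some computed cases of the class; for further cases it may hold less often.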